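Two bonds have to be made and none has to be broken outright in `C/[N:9]=[N+:7](\C)[N-:3]c1ccc(F)cc1.Cl[C:1]#[CH:4]>>C[N:9]1[N:7](C)[N:3](c2ccc(F)cc2)[CH:4]=[C:1]1Cl`: N9-C1 and N3-C4 are the new ones. As drawn, from left to right, this step is a 1,3-dipolar cycloaddition of an azimine to an alkyne. The azimine `C/[N:9]=[N+:7](\C)[N-:3]c1ccc(F)cc1` is an open chain of three nitrogen atoms. N9 carries a methyl group and is doubly bonded to N7. N7, the central atom, carries the second methyl group and a formal positive charge. N3 is singly bonded to N7, carries a formal negative charge and bears a para-fluorophenyl ring. The alkyne `[CH:4]#[C:1]Cl` is chloroacetylene, two carbon atoms joined by a triple bond: C1 bears chlorine and C4 bears hydrogen. The two ends of the nitrogen chain differ, and so do the two ends of the alkyne, so the drawn connectivity fixes one orientation: N9, with its methyl group, is joined to the chlorine-bearing C1, and N3, with its aromatic ring, is joined to the hydrogen-bearing C4. N7 acquires no new partner. N9-N7 drops to a single bond, and the C1-C4 triple bond becomes a double bond. At the saddle point the reacting atoms N9, N7, N3, C4 and C1 form a ring of five atoms. The product holds a ring of five atoms, closed by the two new bonds, with three adjacent nitrogen atoms and one carbon-carbon double bond. Each of the three nitrogen atoms now has three single bonds, and no formal charge remains. Geometries from B3LYP-D3(BJ)/def2-SVP; on them electronic energies in the gas phase, barriers from the separated molecules. At B3LYP-D3(BJ)/def2-SVP this step's barrier is 11.8 kcal/mol, at B3LYP-D3(BJ)/def2-TZVP 15.8 kcal/mol: a move by +4.0 kcal/mol. For that change the class's median is +5.2 kcal/mol over 279 steps computed alike; eight of ten lie between +3.7 kcal/mol and +6.3 kcal/mol; this step lies inside that span. The barrier at B3LYP-D3(BJ)/def2-SVP with the class's median added came within 1.5 kcal/mol of the barrier at B3LYP-D3(BJ)/def2-TZVP in eight of ten or more of these steps: allow for as much on a next step of the class. On this step itself 11.8 kcal/mol with the median added gives 17.0 kcal/mol, 1.2 kcal/mol from the 15.8 kcal/mol at B3LYP-D3(BJ)/def2-TZVP: within that allowance; without the median added the miss is 4.0 kcal/mol; this step is itself among the 279 steps counted.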